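`CS[C@]1(C)C[C@@H:5]2[CH:1]=[N:8][C@H:4]1[N:7]=[N:9]2>>CS[C@]1(C)C[CH:5]=[CH:1][N:8]=[CH:4]1.[N:9]#[N:7]`

`CC(=O)[C@@]1(C)C[C@H:5]2[CH:1]=[N:8][C@@H:4]1[N:7]=[N:9]2>>CC(=O)[C@@]1(C)C[CH:5]=[CH:1][N:8]=[CH:4]1.[N:9]#[N:7]`

Taken from left to right as drawn, each of the two reactions is a retro-Diels-Alder loss of dinitrogen from the bridged adduct of an azine and an alkene or allene.

One group separates the two structures: the methylthio member carries a methylthio group, bound through sulfur, at the position where the acetyl member carries an acetyl group, bound through its carbonyl carbon. The left-hand side of each reaction holds a single bridged bicyclic molecule. Its main ring has six members, five of them carbon and one nitrogen. A bridge of two nitrogen atoms, N7 and N9, joined by a double bond, spans C4 and C5, and N8 is doubly bonded to C1. The right-hand side holds two molecules: dinitrogen and a monocyclic six-membered ring with one nitrogen atom. Going from the left-hand side to the right-hand side of the drawing, C5-N9 breaks and N7-C4 breaks. C5-C1 rises to a double bond, C4-N8 rises to a double bond, and N8-C1 drops to a single bond. N7 and N9 are triply bonded in the dinitrogen. In both members and on both sides, the changed group stands on the ring carbon that also bears a methyl group. That carbon is next to C4, and one methylene carbon separates it from C5.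

Lower means more negative or less positive, and a lower member is named only where the two differ by more than 1.0 kcal/mol; the level B3LYP-D3(BJ)/def2-SVP and electronic energy are common to the four reaction energies; in the solvent model no structure is relaxed again: reactants and products stand as optimised in the gas phase; one definition serves both members: right-hand side less left-hand side, taken between the separate, relaxed molecules of the two sides.

The methylthio member's reaction energy in the gas phase amounts to -33.6 kcal/mol, the acetyl member's to -29.5 kcal/mol: a difference of 4.1 kcal/mol, and the methylthio member lies lower.

In a conductor-like polarizable continuum model of toluene, -32.1 kcal/mol is computed as the reaction energy of the methylthio member, -28.4 kcal/mol as that of the acetyl member, so that the methylthio member lies 3.7 kcal/mol lower.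

On paper, the acetyl member's reaction forwards and the methylthio member's backwards add up to an exchange, whose energy is the acetyl member's reaction energy less the methylthio member's.

The step from the gas phase to the conductor-like model of toluene changes the reaction energy of the methylthio member by +1.5 kcal/mol and that of the acetyl member by +1.1 kcal/mol: the difference goes from +4.1 kcal/mol to +3.7 kcal/mol, a change of 0.4 kcal/mol.

Within the class (416 counted pairs from 385 reactions), a pair's difference changes by a median of 0.2 kcal/mol, against 1.3 kcal/mol for a reaction energy alone, both as sizes; in eight pairs out of ten the change is 0.4 kcal/mol or less; for the 191 pairs that can be ranked in the gas phase, the ranking in the conductor-like model of toluene is the same in 179, reversed in none and too close to call in 12; this pair is one of the pairs counted for the class.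

If a pair is a new one of this class, carry the difference in the gas phase over unchanged; eight times out of ten the difference in the conductor-like model of toluene lies within 0.4 kcal/mol of that; the ranking is kept in 179 of 191 ranked pairs; one reaction energy alone shifts by 1.3 kcal/mol in the median, at least double the 0.2 kcal/mol of a difference; what is measured is the change of medium, not the error of the continuum model.

This pair's own difference changes by 0.4 kcal/mol between the two settings, within the rule's 0.4 kcal/mol; in the gas phase as in the conductor-like model of toluene, the lower reaction energy belongs to the methylthio member.

How often such an estimate holds was counted on some computed cases of the class; for further cases it may hold less often.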